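Look at what sits where in the two molecules on your board. In `Br[C:1]([CH:7]=[CH2:6])=[CH2:5]` the bromine stands on C1, an inner carbon of the diene. C1 is bonded to the methylene end C5 and to C7, and C7 is bonded to the other methylene end, C6. In `N#Cc1ccc(C[CH:4]=[O:8])cc1` the reacting double bond is C4-O8. C4 carries a methylene group, and that methylene links it to a benzene ring bearing a cyano group.

What can these two do? The diene ends C5 and C6 can close onto C4 and O8, and the reacting atoms form a ring of six atoms at the transition state. Here the road forks. On the meta branch C5-C4 and C6-O8 form, giving `N#Cc1ccc(C[C@H:4]2[CH2:5][C:1](Br)=[CH:7][CH2:6][O:8]2)cc1`. On the para branch C6-C4 and C5-O8 form, giving `N#Cc1ccc(C[C@H:4]2[CH2:6][CH:7]=[C:1](Br)[CH2:5][O:8]2)cc1`. On both branches C4-O8 drops to a single bond, C1-C7 rises to a double bond, and C5-C1 and C7-C6 drop to single bonds. Each branch runs as endo and as exo. You have four paths: the endo meta path, the exo meta path, the exo para path and the endo para path.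

What would you guess from the drawings? The forecaster reasoned that C4 would be the electrophilic site and the diene the nucleophile. It reasoned that the bromine on C1 would donate lone-pair density and build it up at C5. The forecaster expected that pairing C5 with C4 would give the better match. The para paths should suffer from a poorer match, with C5 forced onto oxygen and C6 onto C4. The forecaster judged that endo would edge out exo within each regiochemistry because the aryl ring over the diene should make a favourable contact. The forecaster expected that the regiochemical gap would exceed the stereochemical one.

Unless the sentence names something else, read every energy as electronic energy at ωB97M-V/def2-TZVP on geometries from B3LYP-D3(BJ)/def2-SVP in the gas phase and every barrier as measured from the separated molecules. The blind forecast that the barriers would rise in the order the endo meta path, the exo meta path, the endo para path and the exo para path holds as far as the calculation tells them apart: in rising order of the barrier in electronic energy above the separated molecules at ωB97M-V/def2-TZVP//B3LYP-D3(BJ)/def2-SVP in the gas phase: the exo meta path, 23.1 kcal/mol, and the endo para path, 24.0 kcal/mol, and the endo meta path, 24.1 kcal/mol, about the same; the exo para path, 25.5 kcal/mol.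

Now to the transition states themselves. On the meta branch the calculation has lengths of 2.01 Å for C5-C4 and 2.09 Å for C6-O8 at the transition state of the endo meta path, and beside them lengths of 2.02 Å for C5-C4 and 2.08 Å for C6-O8 at the transition state of the exo meta path. The para branch shows lengths of 2.06 Å for C6-C4 and 2.03 Å for C5-O8 at the transition state of the exo para path, with lengths of 2.04 Å for C6-C4 and 2.04 Å for C5-O8 at the transition state of the endo para path.

Where does that leave the barriers, pair by pair? Take the two meta paths: the barrier in electronic energy above the separated molecules at ωB97M-V/def2-TZVP//B3LYP-D3(BJ)/def2-SVP in the gas phase of the exo meta path and that of the endo meta path lie 1.0 kcal/mol apart, which counts as about the same. Across the fork, for the two exo paths, the barrier in electronic energy above the separated molecules at ωB97M-V/def2-TZVP//B3LYP-D3(BJ)/def2-SVP in the gas phase of the exo meta path lies 2.4 kcal/mol below that of the exo para path. Then the pair that meets across both branch and shape: the barrier in electronic energy above the separated molecules at ωB97M-V/def2-TZVP//B3LYP-D3(BJ)/def2-SVP in the gas phase of the exo meta path and that of the endo para path lie 0.9 kcal/mol apart, which counts as about the same. The exo meta path and the endo para path lie too close to name a winner. The whole series spans a range of 2.4 kcal/mol between the lowest and the highest value of the barrier in electronic energy above the separated molecules at ωB97M-V/def2-TZVP//B3LYP-D3(BJ)/def2-SVP in the gas phase in the series.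

What do the saddle points look like from inside? Next, the bond orders: the bond orders are of Wiberg's kind, in the IAO basis, at B3LYP-D3(BJ)/def2-SVP. How far have the forming bonds come? On average the two forming bonds stand at 41% of their change in bond order at the transition state of the endo meta path, and on average the two forming bonds stand at 41% of their change in bond order at the transition state of the exo meta path. On the para branch, on average the two forming bonds stand at 42% of their change in bond order at the transition state of the exo para path, and on average the two forming bonds stand at 42% of their change in bond order at the transition state of the endo para path. And within the meta pair, how do the two forming bonds stand to each other? At the transition state of the endo meta path, C5-C4 is further along than C6-O8, and at the transition state of the exo meta path, C6-O8 is less advanced than C5-C4. The meta pair has a synchronicity of 0.79 at the transition state of the endo meta path, and next to it a synchronicity of 0.81 at the transition state of the exo meta path. The para pair has a synchronicity of 0.89 at the transition state of the exo para path, and next to it a synchronicity of 0.86 at the transition state of the endo para path. Where on the path do these saddle points stand? The transition state is central in all four paths.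

What about the products? In rising order of the reaction energy in electronic energy between the separate, relaxed molecules of the two sides at ωB97M-V/def2-TZVP//B3LYP-D3(BJ)/def2-SVP in the gas phase: the endo meta path, -30.5 kcal/mol, and the endo para path, -30.4 kcal/mol, and the exo meta path, -30.4 kcal/mol, and the exo para path, -30.1 kcal/mol, about the same.

Finally, you can read the barriers with the energies of the geometry's own method. Here you find a 16.9 kcal/mol barrier in electronic energy above the separated molecules at B3LYP-D3(BJ)/def2-SVP in the gas phase on the endo meta path. Beside it stands a 17.0 kcal/mol barrier in electronic energy above the separated molecules at B3LYP-D3(BJ)/def2-SVP in the gas phase on the exo meta path. Next comes a 19.4 kcal/mol barrier in electronic energy above the separated molecules at B3LYP-D3(BJ)/def2-SVP in the gas phase on the exo para path. The fourth entry is a 17.0 kcal/mol barrier in electronic energy above the separated molecules at B3LYP-D3(BJ)/def2-SVP in the gas phase on the endo para path.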